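`[CH2:4]=[S+:5][O-:9].C[C:2](C)=[CH:7]c1cccnc1`

Two bonds have to be made, C4-C7 and O9-C2, and the labelled reaction places them: `[CH2:4]=[S+:5][O-:9].C[C:2](C)=[CH:7]c1cccnc1>>C[C:2]1(C)[O:9][S:5][CH2:4][C@@H:7]1c1cccnc1`. The step drawn here, read from left to right, is a 1,3-dipolar cycloaddition of a sulfine (a thiocarbonyl oxide) to an alkene. The sulfine `[CH2:4]=[S+:5][O-:9]` is a chain of three atoms: C4 is a methylene carbon double-bonded to S5, which carries a formal positive charge and is bonded to O9, which carries a formal negative charge. The alkene `C[C:2](C)=[CH:7]c1cccnc1` has its double bond between C2 and C7. C2 bears two methyl groups; C7 bears one hydrogen and a pyridine ring, joined through a ring carbon with one ring carbon between it and the nitrogen. C4-S5 drops to a single bond, and C7-C2 drops to a single bond. The product `C[C:2]1(C)[O:9][S:5][CH2:4][C@@H:7]1c1cccnc1` has a new five-membered ring of C2, O9, S5, C4 and C7 and no formal charges; C2 now bears O9 beside its methyl groups, and C7, now bonded to C4, is a drawn stereocentre. One level throughout, B3LYP-D3(BJ)/def2-SVP, gas phase, geometries and harmonic frequencies included; in this class two molecules meet at the saddle point; each barrier is taken from the separated molecules. Vibrations keep half a quantum each even at absolute zero: the zero-point energy; its change on the way to the saddle point goes into the barrier. This step's barrier is 7.4 kcal/mol in electronic energy and 8.8 kcal/mol with zero-point energy: a correction of +1.4 kcal/mol. Over 491 counted steps of the class: a median correction of +1.5 kcal/mol, +1.3 kcal/mol to +1.8 kcal/mol for four in five; this step's correction lies inside that range. To estimate a further step of this class, add 1.5 kcal/mol to its electronic barrier and expect to be within 0.3 kcal/mol, as for at least four in five counted steps. Checked on this step itself: 8.9 kcal/mol from the rule, 8.8 kcal/mol from the calculation, a distance of 0.1 kcal/mol, inside the margin. The def2-SVP basis is too small for the bonds of oxidised sulfur. On the same geometries the more reliable ωB97M-V/def2-TZVP gives this step an electronic barrier of 18.2 kcal/mol.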